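How high is the barrier when an acetyl group swings about its bond to nitrogen? Let us take the drawing first and come back to that figure at the end.

`O=[N+]([O-])c1cccc(CSc2n[n:6][c:4]([NH:7][C:1](=[O:3])[CH3:5])s2)c1`

Read it from the left with me. A nitro group sits on a benzene ring, and from that ring a methylene group and a sulfur atom lead you to a thiadiazole ring. At C4 of this ring you find N7, and N7 holds three partners: C4 itself, H7 and C1. C1 belongs to the acetyl group, with O3 doubly bonded to it and the methyl carbon C5 as its third partner. The step is a turn about the bond from carbon to nitrogen of an N-aryl amide. Now look at what flanks the axis: at the nitrogen end stand C4, with its ring, and H7, and at the carbon end stand O3 and C5. Keep these four in view as we go round. The energies and coordinates stem from OrbMol v2, which is a neural network potential.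

Start and end are drawn alike, every bond stays in place, and the drawing leaves you with questions about shape. Which neighbour of N7 stands on the side of O3? The side of O3 is held by C4 at the start and by H7 at the end. Where do those neighbours go halfway round? At the transition state both groups on N7 lean away from O3, one on each face of the carbonyl plane. How far does the turn go? The torsion angle O3-C1-N7-H7 reads 112° at the transition state, against about -175° at the start and about -5° at the end. The torsion angle O3-C1-N7-C4 goes from about -10° at the start to -113° in the transition state and to about 180° at the end. Does the axis keep its length? C1-N7 moves from 1.38 Å at the start to 1.46 Å at the saddle point and to 1.40 Å at the end. What about the other bonds at C1? C1-O3 is 1.21 Å at the start, 1.19 Å at the saddle and 1.21 Å at the end, and C1-C5 is 1.50 Å at all three points. Does N7 stay in one plane with its three partners? The angle sum at N7 moves from 358° through about 345° at the transition state to 360°. Does the thiadiazole ring simply sit still through all this? N7-C4 turns as well on the way. The tilt about N7-C4, counted from flat, is about 15° at the start, about 35° in the transition state and about 20° at the end. OrbMol v2 mimics ωB97M-V in def2-TZVPD.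

Now for the energies, the question you began with. Counting starts at the starting minimum, in gas-phase electronic energy. From that zero you face a climb of 18.2 kcal/mol to the saddle point. The path was traced from one initial conformer. Note also a barrier of 12.3 kcal/mol for the way back. Only one of the two ways over the top was computed. And what separates the two forms? Counted from the start, the final form is 5.9 kcal/mol higher.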